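At the reactant end of the path, before any bond has started to change, there is a single molecule. The step as drawn, with its reacting atoms labelled, runs `C[O:9][C@:7]1(C)[N:6]=[N:3]1>>C[O:9][C:7]C.[N:6]#[N:3]`.

As drawn, from left to right, this step is a loss of dinitrogen from a diazirine to a carbene.

What is the reactant? The diazirine `C[O:9][C@:7]1(C)[N:6]=[N:3]1` holds a three-membered ring of one carbon and two nitrogens. Its carbon is C7 and its nitrogens are N6 and N3. C7 is joined to each nitrogen by a single bond, and N6 and N3 are joined to each other by a double bond. No formal charge is drawn on any atom.

What does the step bear at the reacting atoms? C7 carries two groups outside the ring: a methyl group and a methoxy group, attached through O9. C7 has four neighbours: N6, N3, O9 and the methyl carbon. O9 in turn carries a methyl group of its own. N6 and N3 carry no substituent of any kind: each has C7 and the other nitrogen as its neighbours.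

Which bonds break? Two bonds break: C7-N6 and C7-N3. These are the two bonds that tie the nitrogens to the carbon. As drawn, no bond forms between atoms that were apart at the start. N6-N3 is a double bond in the reactant and a triple bond in the product.

Does anything move between the groups? As drawn, nothing does. Each methyl group keeps its three hydrogens, and neither methyl carbon has a bond that breaks. O9-C7 is drawn as a single bond on both sides, and the methoxy group stays on C7 in the same step.

What stands at the product end? Two separate molecules stand there in place of one. One is dinitrogen `[N:6]#[N:3]`, in which N6 and N3 are joined to each other and to nothing else. The other is the carbene `C[O:9][C:7]C`, in which C7 has two neighbours, O9 and the methyl carbon, where the reactant gave it four.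

Counted from the minimum at the reactant end of the path, the energies are electronic, at B3LYP-D3(BJ)/def2-SVP in the gas phase; how far a bond has come is measured by the share made of its change in Wiberg bond order from end to end of the path.

The step has a barrier of 27.5 kcal/mol and a reaction energy of +2.4 kcal/mol.

The saddle point in numbers: C7-N6 1.71 Å (bond order 0.68) and C7-N3 2.01 Å (bond order 0.53).

The 54 steps of its class, computed alike, have a median of 37% for how far the two breaking bonds have come at the saddle point, and eight of ten lie between 31% and 42%; here it is 36% on the mean: this step lies inside that span.

Up to a reaction energy of +2.2 kcal/mol, their median, these steps make up the half with the lower reaction energies, with saddle points at a median of 35%; the other half at 41%: in this class the bonds have come less far at the saddle points of the steps with the lower reaction energies; this step is of the half with the higher reaction energies.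

Its class beside two others computed alike, in the order of their median reaction energies; each gives that median and the median of how far the bonds have come at the saddle points: a 1,2-shift of hydrogen in a singlet carbene, 127 steps: -55.2 kcal/mol, 48%; a retro-Diels-Alder loss of dinitrogen from a 3,6-dihydropyridazine to a diene, 337 steps: -31.5 kcal/mol, 39%; this step's class, 54 steps: +2.2 kcal/mol, 37%.

On a next step of this step's class allow for 6 points to either side of the class's median: eight of ten or more of its steps lie within that; less far the lower that next step's reaction energy. This step's reaction energy is better taken from ωB97M-V/def2-TZVP, which on the same geometries gives -3.1 kcal/mol. In electronic energy the step is therefore downhill, not uphill. At ωB97M-V/def2-TZVP the median reaction energy for this step's class would be about -3 kcal/mol in place of +2.2 kcal/mol, so over half of the steps counted for it are downhill, not uphill.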